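Let us start with what is drawn on the board. The reactant is `[H]/N=[C:9](/C[NH:7][C:1]#N)[N:5](C)C`. C9 is the amidine carbon: it carries an imine nitrogen with its hydrogen, the dimethylamino nitrogen N5, and a methylene carbon. That methylene carbon leads on to N7, which has one hydrogen and is bonded to C1, the carbon of the cyano group. The products are `[H]/N=[C:9]1/C[NH:7]1` and `C[N:5](C)[C:1]#N`. Reading across, we have four changes: N5-C1 forms, N7-C9 forms, N7-C1 breaks, N5-C9 breaks. N7 and C9 are joined through the one methylene carbon, so the new ring in the first product has three members. The second product is the cyano group carrying the dimethylamino nitrogen. At the saddle point the reacting atoms N5, C1, N7 and C9 make a ring of four atoms.

Before we look at any number, let us write down what a forecaster expected who saw the structures alone. The forecaster reasoned that the small ring with its exocyclic imine carbon would put the products well above the reactant, so that the transition state should lie late on the path. It reasoned that N7 would be a poor nucleophile, since its lone pair was thought to be spread into the cyano group. The forecaster argued that N5 would be the stabilising partner of the amidine, and that pulling it off C9 should cost that stabilisation before any new bond could repay it. On the sequence, the forecaster pictured N7 moving toward C9 while N5-C9 would lengthen. It expected N5 to swing onto C1 only after it had largely come off C9, and it expected N7-C1 to go at the end. The forecaster concluded that N5-C9 would change before N7-C1, and that the path would run in two stages, a ring-forming one and then a group transfer. From all of this it expected a high barrier.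

Now we walk the path, and we need two conventions on the board. For the energies, the level is B3LYP-D3(BJ)/def2-SVP in the gas phase and the energies are given in electronic energy, unless something else is named; a barrier is counted from the minimum at the reactant end of the path. For the bonds, by bond order is meant the Wiberg bond order in the IAO basis.

We begin at the reactant end and look at where the four atoms of the ring stand relative to one another. In the calculation, 1% into the stretch of the path in which the bonds change, the electronic energy at B3LYP-D3(BJ)/def2-SVP in the gas phase stands at 19.0 kcal/mol above the minimum at the reactant end of the path; N5-C1 is 2.21 Å long (bond order 0.10), N7-C9 is 2.23 Å long (0.02), N7-C1 is 1.35 Å long (1.16), N5-C9 is 1.41 Å long (1.06).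

Next we ask how high the top is. The path's own summit comes out as a 94.7 kcal/mol barrier in electronic energy above the minimum at the reactant end of the path at B3LYP-D3(BJ)/def2-SVP in the gas phase. On the same geometries a second functional yields a 95.7 kcal/mol barrier in electronic energy above the minimum at the reactant end of the path at ωB97M-V/def2-TZVP//B3LYP-D3(BJ)/def2-SVP in the gas phase. On the height, then: the blind forecast of 55.0 kcal/mol for the barrier in electronic energy above the minimum at the reactant end of the path at B3LYP-D3(BJ)/def2-SVP in the gas phase lies 39.7 kcal/mol under the calculated value.

Where along the bond changes does that summit sit? The computed path says that the transition state lies at 59% of the stretch of the path in which the bonds change. The blind forecast that the transition state would be late does not hold: judged by how far the bond changes have come, the transition state is central.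

Beyond the top, the thing to look at is the same set of four distances and their bond orders, now on the product side. There, 75% into the stretch of the path in which the bonds change, the electronic energy at B3LYP-D3(BJ)/def2-SVP in the gas phase stands at 86.6 kcal/mol above the minimum at the reactant end of the path; N5-C1 is 1.42 Å long (bond order 0.97), N7-C9 is 1.47 Å long (0.88), N7-C1 is 1.83 Å long (0.36), N5-C9 is 2.13 Å long (0.19).

That leaves two questions about how the four changes are spread along the path. As to the number of stages, the blind forecast that the path would run in two stages does not hold: along the path the bonds change in one stage. Now the sequence of the two breaking bonds. The forecast that N5-C9 would change before N7-C1 along the path has the numbers leaning its way: beyond the top they put N5-C9 ahead, though not by enough on every measure for a firm call.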